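Of the four paths that join `[CH2:6]=[CH:8][C:1](=[CH2:3])C(F)(F)F` and `[O:7]=[CH:9]Cc1ccc(F)cc1` into a six-membered ring, which has the lowest barrier, and what can be said of the transition states that separate them?

The aldehyde supplies C9 and O7, the diene supplies the four carbons C6, C8, C1 and C3, and the trifluoromethyl group stands on C1. The fork lies in how the two ends of the diene pair with the two atoms of the carbonyl group. In the para mode, drawn as `FC(F)(F)[C:1]([CH:8]=[CH2:6])=[CH2:3].Fc1ccc(C[CH:9]=[O:7])cc1>>Fc1ccc(C[C@@H:9]2[CH2:6][CH:8]=[C:1](C(F)(F)F)[CH2:3][O:7]2)cc1`, C6-C9 and C3-O7 form. The ring then runs O7, C3, C1, C8, C6, C9. C8-C1 rises to a double bond, C6-C8 and C1-C3 drop to single bonds, and C9-O7 drops to a single bond.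

In the meta mode, drawn as `FC(F)(F)[C:1]([CH:8]=[CH2:6])=[CH2:3].Fc1ccc(C[CH:9]=[O:7])cc1>>Fc1ccc(C[C@@H:9]2[CH2:3][C:1](C(F)(F)F)=[CH:8][CH2:6][O:7]2)cc1`, the pairing is swapped: C3-C9 and C6-O7 form. This ring runs O7, C6, C8, C1, C3, C9. C1-C8 rises to a double bond, C3-C1 and C8-C6 drop to single bonds, and C9-O7 again drops to a single bond.

Each mode goes by two names, endo and exo, with the same bonds forming under both. That gives four paths: endo para, exo meta, exo para and endo meta. The para pair ends in one drawn product, `Fc1ccc(C[C@@H:9]2[CH2:6][CH:8]=[C:1](C(F)(F)F)[CH2:3][O:7]2)cc1`, while the meta pair is drawn as `Fc1ccc(C[C@@H]2CC(C(F)(F)F)=CCO2)cc1` and `Fc1ccc(C[C@H]2CC(C(F)(F)F)=CCO2)cc1`. These two meta drawings are mirror images, and the hand drawn is arbitrary, since each path gives both enantiomers of its product.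

Charges are IAO charges and bond orders are Wiberg bond orders in the IAO basis, at B3LYP-D3(BJ)/def2-SVP. How far has each new bond come at its transition state? How high is each barrier? Between endo and exo, and between para and meta, what separates the paths?

All four transition states hold a ring of six reacting atoms. Begin with the para bonds under the endo name: C6-C9 stands at 45% of its change in bond order at the transition state of the endo para path, and C3-O7 stands at 41% of its change in bond order. Turning to the meta bonds under the exo name, C3-C9 stands at 45% of its change in bond order at the transition state of the exo meta path, and C6-O7 stands at 36% of its change in bond order. Back with the para bonds under the exo name, C6-C9 stands at 45% of its change in bond order at the transition state of the exo para path, and C3-O7 stands at 38% of its change in bond order. The remaining path has the meta bonds under the endo name: C3-C9 stands at 44% of its change in bond order at the transition state of the endo meta path, and C6-O7 stands at 39% of its change in bond order. As for the position along the path, the transition state is central in all four paths.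

Now the heights. Unless the sentence names something else, read every energy as electronic energy at ωB97M-V/def2-TZVP on geometries from B3LYP-D3(BJ)/def2-SVP in the gas phase and every barrier as measured from the separated molecules. Set side by side, in rising order of the barrier in electronic energy above the separated molecules at ωB97M-V/def2-TZVP//B3LYP-D3(BJ)/def2-SVP in the gas phase: the endo para path, 21.7 kcal/mol; the exo para path, 23.0 kcal/mol, and the endo meta path, 23.8 kcal/mol, and the exo meta path, 24.0 kcal/mol, about the same. For the para pair, which forms one and the same set of bonds, the endo para path is favoured over the exo para path, of the paths computed. The barrier in electronic energy above the separated molecules at ωB97M-V/def2-TZVP//B3LYP-D3(BJ)/def2-SVP in the gas phase of the endo para path lies 1.3 kcal/mol below that of the exo para path. Across the fork in bond pairing, the barrier in electronic energy above the separated molecules at ωB97M-V/def2-TZVP//B3LYP-D3(BJ)/def2-SVP in the gas phase of the endo meta path lies 2.1 kcal/mol above that of the endo para path. The barrier in electronic energy above the separated molecules at ωB97M-V/def2-TZVP//B3LYP-D3(BJ)/def2-SVP in the gas phase of the exo meta path lies 2.3 kcal/mol above that of the endo para path. The series as a whole spans a range of 2.3 kcal/mol between the lowest and the highest value of the barrier in electronic energy above the separated molecules at ωB97M-V/def2-TZVP//B3LYP-D3(BJ)/def2-SVP in the gas phase in the series.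

What charge do the two carbonyl atoms carry at the transition states? The oxygen O7 shows a charge of -0.43 e on O7 at the transition state of the endo para path, beside a charge of -0.43 e on O7 at the transition state of the exo meta path. The other two paths give a charge of -0.43 e on O7 at the transition state of the exo para path and a charge of -0.42 e on O7 at the transition state of the endo meta path. At the carbonyl carbon C9 the calculation has a charge of 0.18 e on C9 at the transition state of the endo para path, beside a charge of 0.17 e on C9 at the transition state of the exo meta path. The other two paths give a charge of 0.17 e on C9 at the transition state of the exo para path and a charge of 0.18 e on C9 at the transition state of the endo meta path.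

What do the two sides of each path come to in energy? The para bonds give a reaction energy of -31.0 kcal/mol in electronic energy between the separate, relaxed molecules of the two sides at ωB97M-V/def2-TZVP//B3LYP-D3(BJ)/def2-SVP in the gas phase on the endo para path, and also a reaction energy of -30.9 kcal/mol in electronic energy between the separate, relaxed molecules of the two sides at ωB97M-V/def2-TZVP//B3LYP-D3(BJ)/def2-SVP in the gas phase on the exo para path. The meta bonds give a reaction energy of -31.8 kcal/mol in electronic energy between the separate, relaxed molecules of the two sides at ωB97M-V/def2-TZVP//B3LYP-D3(BJ)/def2-SVP in the gas phase on the exo meta path, and also a reaction energy of -32.0 kcal/mol in electronic energy between the separate, relaxed molecules of the two sides at ωB97M-V/def2-TZVP//B3LYP-D3(BJ)/def2-SVP in the gas phase on the endo meta path. The gap between these two values can only come from the conformers computed.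

A second set of barriers remains for the reader to compare. The para bonds come with a 15.2 kcal/mol barrier in electronic energy above the separated molecules at B3LYP-D3(BJ)/def2-SVP in the gas phase on the endo para path, and with a 17.1 kcal/mol barrier in electronic energy above the separated molecules at B3LYP-D3(BJ)/def2-SVP in the gas phase on the exo para path. The meta bonds come with a 16.7 kcal/mol barrier in electronic energy above the separated molecules at B3LYP-D3(BJ)/def2-SVP in the gas phase on the endo meta path, and with a 17.2 kcal/mol barrier in electronic energy above the separated molecules at B3LYP-D3(BJ)/def2-SVP in the gas phase on the exo meta path.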